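We start with the groups in `CC(C)/[CH:6]=[S+:9]/[O-:8].C[C:2](CC#N)=[CH2:7]>>CC(C)[C@@H:6]1[S:9][O:8][C@:2](C)(CC#N)[CH2:7]1`: C6 carries an isopropyl group and a hydrogen and is doubly bonded to S9, which holds O8, with the formal positive charge on S9 and the negative one on O8. On the other molecule, C2 carries a methyl group and a cyanomethyl group, and C7 is a methylene end. The step drawn here, read from left to right, is a 1,3-dipolar cycloaddition of a sulfine (a thiocarbonyl oxide) to an alkene. This sulfine has two forms, and this step starts from the one with the larger group on carbon across from the oxygen; its barrier and reaction energy count from that form alone. To keep our names straight, partner A is `CC(C)/[CH:6]=[S+:9]/[O-:8]`, which bears C6, O8 and S9, and partner B is `[CH2:7]=[C:2](C)CC#N`, which bears C2 and C7.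

Reading across the arrow, C6-C7 forms and O8-C2 forms, and the product holds a ring of five atoms. C6-S9 drops to a single bond, and so does C7-C2. That leaves us with open questions. What does the path look like where the new bonds are taking shape? Which partner gives electrons? What does it cost to bend each partner into shape? How high is the climb, and where does the step end?

Let us go to the saddle point, which in the calculation has 2.19 Å for C6-C7 and 2.30 Å for O8-C2 at the transition state. In the finished ring we have C6-C7 at 1.55 Å at the product end of the path and O8-C2 at 1.43 Å. Charges are IAO charges and bond orders are Wiberg bond orders in the IAO basis, at B3LYP-D3(BJ)/def2-SVP. How far has each new bond come? C6-C7 stands at 39% of its change in bond order at the transition state, and O8-C2 stands at 25% of its change in bond order. The two double bonds as drawn carry a C6-S9 bond order of 1.31 and a C7-C2 bond order of 1.53. Placing this point on the path, the two forming bonds have made 32% of their change in bond order on average, and the saddle point is early. Along the whole path, the path runs in one stage.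

Now the electrons. At this geometry, partner B has given up 0.08 e of charge at the transition state, and partner A has taken up 0.08 e of charge at the transition state. The frontier orbitals speak to the same question: the gap from the HOMO of partner A to the LUMO of partner B at B3LYP-D3(BJ)/def2-SVP, 6.3 eV, is larger than the gap from the HOMO of partner B to the LUMO of partner A at B3LYP-D3(BJ)/def2-SVP, 5.6 eV.

Now for energies: what follows is free energy (low modes after Grimme, 1 M) at ωB97M-V/def2-TZVP on geometries from B3LYP-D3(BJ)/def2-SVP in the gas phase, with each barrier counted from the complex of the two partners, wherever nothing else is named. For the climb, the calculation puts a barrier of 23.9 kcal/mol in free energy (low modes after Grimme, 1 M) above the complex of the two partners at ωB97M-V/def2-TZVP//B3LYP-D3(BJ)/def2-SVP in the gas phase. What about the bending of each partner? In the calculation, the electronic distortion energy of partner B at B3LYP-D3(BJ)/def2-SVP in the gas phase, 8.1 kcal/mol, is smaller than that of partner A, 13.5 kcal/mol. The 13.5 kcal/mol of electronic energy to distort partner A, the 8.1 kcal/mol of electronic energy to distort partner B and the electronic interaction energy of -15.9 kcal/mol between them add up to the barrier of 5.7 kcal/mol in electronic energy above the separated molecules at B3LYP-D3(BJ)/def2-SVP in the gas phase. Last, we ask where the step ends. The computed path closes with a -26.9 kcal/mol reaction energy in free energy (low modes after Grimme, 1 M) between the minima at the two ends of the path at ωB97M-V/def2-TZVP//B3LYP-D3(BJ)/def2-SVP in the gas phase.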